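`C=C[N:6]=[N+:7]=[N-:3].C[C:4](C1CC1)=[CH2:1]`

The ring of five atoms in which the bonds change, N6, N7, N3, C4 and C1, is contained in the reaction as drawn, `C=C[N:6]=[N+:7]=[N-:3].C[C:4](C1CC1)=[CH2:1]>>C=C[N:6]1[N:7]=[N:3][C@@:4](C)(C2CC2)[CH2:1]1`. The step drawn here, read from left to right, is a 1,3-dipolar cycloaddition of an azide to an alkene. The azide `C=C[N:6]=[N+:7]=[N-:3]` carries a vinyl group on N6, and its chain of three nitrogen atoms runs from N6 through N7 to the terminal nitrogen N3. The alkene `C[C:4](C1CC1)=[CH2:1]` has a methylene end at C1; its other carbon, C4, bears a methyl group and a cyclopropyl group. In the product `C=C[N:6]1[N:7]=[N:3][C@@:4](C)(C2CC2)[CH2:1]1`, N6 is bonded to N7, to C1 and to the vinyl group, while N3 is bonded to C4, and N7 and N3 are joined by a double bond. The vinyl, methyl and cyclopropyl groups all stand outside the ring.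

Two bonds form: N6-C1 joins the nitrogen that bears the vinyl group to the methylene end, and N3-C4 joins the terminal nitrogen to the carbon that bears the methyl and cyclopropyl groups. In the same step, C1-C4 drops to a single bond and N6-N7 drops to a single bond. The drawing settles which atoms are joined; for energies and for positions along the path, the discussion turns to the calculation.

In what follows, the level is B3LYP-D3(BJ)/def2-SVP in the gas phase, the energies are given in electronic energy and a barrier is counted from the complex of the two partners, unless something else is named. Throughout, by bond order is meant the Wiberg bond order in the IAO basis. The two pairs of atoms to look at along the path are N6 with C1 and N3 with C4. 3% into the stretch of the path in which the bonds change, the electronic energy at B3LYP-D3(BJ)/def2-SVP in the gas phase stands at 11.5 kcal/mol above the complex of the two partners; N6-C1 is 2.51 Å long (bond order 0.06), N3-C4 is 2.62 Å long (0.05). In the calculation, the path runs in one stage.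

Where on this path does the transition state lie? The transition state is reached at 43% of the stretch of the path in which the bonds change. How far have the two forming bonds come at that point? Early or late is judged here by the bond orders: on average the two forming bonds have come 34% of their way at the transition state (early under 40%, late over 60%), which makes it early; the place on the way, in per cent of the stretch, is a second measure. How high is the barrier there? The climb comes out as a 20.0 kcal/mol barrier above the complex of the two partners, in electronic energy at B3LYP-D3(BJ)/def2-SVP in the gas phase. Beside that value stands a 25.3 kcal/mol barrier above the complex of the two partners, in electronic energy at ωB97M-V/def2-TZVP//B3LYP-D3(BJ)/def2-SVP in the gas phase.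

At the transition state, the atoms to look at are again N6 and C1, and N3 and C4. 43% into the stretch of the path in which the bonds change, the electronic energy at B3LYP-D3(BJ)/def2-SVP in the gas phase stands at 20.0 kcal/mol above the complex of the two partners; N6-C1 is 2.16 Å long (bond order 0.32), N3-C4 is 2.15 Å long (0.33). From the point at 43% of that stretch the energy has 42.3 kcal/mol yet to fall to the minimum at the product end of the path. The calculation gives a reaction energy of -22.3 kcal/mol between the minima at the two ends of the path, in electronic energy at B3LYP-D3(BJ)/def2-SVP in the gas phase.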